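The bonds to be made and broken are read from the labels of `O=[C:4]=[CH2:8].COC[C:1]#[CH:6]>>COC[C:1]1=[CH:6][CH2:8][C:4]1=O`. The step drawn here, read from left to right, is a [2+2] cycloaddition of a ketene with an alkyne to a cyclobutenone. On the left stand two molecules: the ketene `O=[C:4]=[CH2:8]`, with its adjacent double bonds at C4, and the alkyne `COC[C:1]#[CH:6]`, with its triple bond between C1 and C6. On the right stands one molecule, the cyclobutenone `COC[C:1]1=[CH:6][CH2:8][C:4]1=O`, whose ring has four carbon atoms. Two bonds form: C8-C6 joins the methylene end of the ketene to the terminal carbon of the alkyne, and C4-C1 joins the carbonyl carbon of the ketene to the internal carbon of the alkyne. No atom leaves either molecule. C8-C4, a double bond in the ketene, drops to a single bond. C1-C6, a triple bond in the alkyne, becomes the double bond of the ring. At the reacting atoms, C1 bears the methoxymethyl group, C6 one hydrogen, C8 two hydrogens, and C4 the carbonyl oxygen. For both reaction energies the reactant side's energy is taken off the product side's: a difference between the separate, relaxed molecules of the two sides; everything here is at B3LYP-D3(BJ)/def2-SVP in the gas phase, the geometries and harmonic frequencies too; the class is one in which two molecules become one. For this step the calculation gives a reaction energy of -42.4 kcal/mol in electronic energy and of -37.4 kcal/mol with zero-point energy: its correction is +5.0 kcal/mol. The correction is a change in zero-point energy, the energy that every vibration keeps even at absolute zero: one molecule made from two has more vibrations than the two had together. Across all classes, over 22,029 computed steps in which two molecules become one (none larger than 28 non-hydrogen atoms), the correction has a median of +4.5 kcal/mol, and four in five lie between +3.4 kcal/mol and +5.6 kcal/mol; without a class to go by, the estimate is the electronic reaction energy plus 4.5 kcal/mol, give or take 1.1 kcal/mol. That margin comes from the classes counted, most of them cycloadditions, and holds less often outside them. +4.0 kcal/mol is the median correction of 76 counted steps of this one class; four in five of them lie from +3.5 kcal/mol to +5.2 kcal/mol; this step lies inside that range. For a further step of the class: add 4.0 kcal/mol to its electronic reaction energy to obtain the one with zero-point energy; margin 1.2 kcal/mol (how far that range reaches from its median); neither margin says how accurate a reaction energy is at this level: each measures the spread of the correction. Worked on this step, the rule by the count of molecules gives -37.9 kcal/mol; computed: -37.4 kcal/mol; 0.5 kcal/mol apart, inside the count's margin of 1.1 kcal/mol. By the class's rule the estimate is -42.4 kcal/mol plus 4.0 kcal/mol, or -38.4 kcal/mol: a gap of 1.0 kcal/mol to the computed -37.4 kcal/mol, inside that rule's margin of 1.2 kcal/mol; of the two the rule by the count of molecules lands nearer.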